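Bonds to make and break in `c1n[cH:6][n:1][n:7][cH:8]1.C1CC1[C:2]#[CH:4]>>c1n[cH:6][c:2](C2CC2)[cH:4][cH:8]1.[N:7]#[N:1]`: C8-C4 and C6-C2 form, C8-N7 and N1-C6 break. Partner A is `c1[cH:8][n:7][n:1][cH:6]n1`, which bears N1, C6, N7 and C8, and partner B is `[CH:4]#[C:2]C1CC1`, which bears C2 and C4. In the ring of partner A, N1 and N7 are neighbours, flanked by C6 and C8, each of which carries a hydrogen. Once both ring bonds are gone, N1 and N7 leave as dinitrogen, and C2 and C4 end up in the new ring. On partner B, the cyclopropyl group stands on C2, and C4 carries a hydrogen. The step drawn here, read from left to right, is a Diels-Alder reaction of a triazine or pyridazine with an alkyne in which dinitrogen leaves in the same kinetic step. From the saddle point the path followed at this level leads down to the aromatic ring and dinitrogen and passes the bicyclic adduct's geometry without stopping at a minimum.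

Open questions. Do C8-C4 and C6-C2 form evenly, given that only one alkyne carbon bears a substituent? Have the two ring bonds begun to give way at the saddle point? Which partner gives electrons, and what does bending each partner cost?

Geometry comes next. At the saddle point, C8-C4 at the transition state, 2.09 Å, is shorter than C6-C2, 2.25 Å, and C8-N7 at the transition state, 1.39 Å, and N1-C6, 1.38 Å, are about the same. For scale on the new bonds, the path has C8-C4 at 1.39 Å at the product end of the path and C6-C2 at 1.41 Å. For the ring bonds, it has C8-N7 at 1.33 Å at the reactant end of the path and N1-C6 at 1.33 Å.

By bond order is meant the Wiberg bond order in the IAO basis, by charge the IAO charge, at B3LYP-D3(BJ)/def2-SVP. How far has each bond come? C8-C4 has covered 27% of the way to its product bond order at the transition state, and C6-C2 has covered 22% of the way to its product bond order. On the breaking side, C8-N7 has covered 17% of the way to its product bond order, and N1-C6 has covered 15% of the way to its product bond order. Where does that put the saddle point between reactant and product? On average the four forming and breaking bonds stand at 20% of their change in bond order, and the saddle point is early.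

What about the sequence? Along the path C8-C4 changes before C8-N7, and along the path N1-C6 lags behind C6-C2. Within the breaking pair, along the path C8-N7 and N1-C6 change together. As for the overall course, the path runs in two stages through a single transition state, with no minimum between them. The motion across the saddle point is a mode with a single imaginary frequency of 498i cm-1. Within that mode, of the stretching of the four forming and breaking bonds in the imaginary mode, C8-C4 makes up 55%, and of the stretching of the four forming and breaking bonds in the imaginary mode, C6-C2 makes up 42%.

Which way do electrons go? Partner B has given up 0.08 e of charge at the transition state, and partner A has taken up 0.08 e of charge at the transition state.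

Now the energies. The setting, unless another is named: free energy (low modes after Grimme, 1 M), ωB97M-V/def2-TZVP//B3LYP-D3(BJ)/def2-SVP, the gas phase; a barrier is measured from the separated molecules. How high is the climb? The calculation gives a barrier above the separated molecules, in free energy (low modes after Grimme, 1 M) at ωB97M-V/def2-TZVP//B3LYP-D3(BJ)/def2-SVP in the gas phase that comes to 35.7 kcal/mol.

What does the bending cost? The electronic distortion energy of partner A at B3LYP-D3(BJ)/def2-SVP in the gas phase, 22.3 kcal/mol, is larger than that of partner B, 12.5 kcal/mol. Bringing in the contact between the bent partners, the 22.3 kcal/mol of electronic energy to distort partner A, the 12.5 kcal/mol of electronic energy to distort partner B and the electronic interaction energy of -14.9 kcal/mol between them add up to the barrier of 19.9 kcal/mol in electronic energy above the separated molecules at B3LYP-D3(BJ)/def2-SVP in the gas phase.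

Where does the step end? The aromatic ring and dinitrogen stand at a reaction energy of -96.6 kcal/mol between the separate, relaxed molecules of the two sides, in free energy (low modes after Grimme, 1 M) at ωB97M-V/def2-TZVP//B3LYP-D3(BJ)/def2-SVP in the gas phase.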